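Both paths start from the same two molecules, `C/[C:9](C1OCCO1)=[S+:5]\[O-:7]` and `FC(F)[C:3]#[CH:2]`. In the sulfur partner, C9 carries a methyl group and a ring of three carbons and two oxygens, and C9 is drawn with a double bond to S5. S5 bears the formal positive charge, and O7, bonded to S5, bears the formal negative one. In the alkyne, C2 carries one hydrogen and C3 carries the difluoromethyl group. The two ends of the sulfur partner, C9 and O7, each take one alkyne carbon. Whichever way this happens, C9-S5 drops to a single bond, C3-C2 drops to a double bond, and a five-membered ring of C9, S5, O7, C2 and C3 closes.

Where, then, is the fork? It lies in which alkyne carbon goes to which end. On the substituted carbon at carbon path, C9-C3 and O7-C2 form, and the product is `C[C@@:9]1(C2OCCO2)[S:5][O:7][CH:2]=[C:3]1C(F)F`. On the substituted carbon at oxygen path, C9-C2 and O7-C3 form, and the product is `C[C@:9]1(C2OCCO2)[CH:2]=[C:3](C(F)F)[O:7][S:5]1`. In the one product the difluoromethyl group stands on the ring carbon bonded to C9; in the other it stands on the ring carbon bonded to O7. Each path has a single transition state, in which the reacting atoms form a ring of five atoms.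

How far apart are the reacting atoms at the saddle point of the substituted carbon at carbon path? The optimised structure has lengths of 2.31 Å for C9-C3 and 2.06 Å for O7-C2 at the transition state of the substituted carbon at carbon path. How far have these two bonds come? By bond order is meant the Wiberg bond order in the IAO basis, at B3LYP-D3(BJ)/def2-SVP. C9-C3 has made 30% of its change in bond order at the transition state of the substituted carbon at carbon path, and O7-C2 has made 31% of its change in bond order. Does one of the two run ahead of the other? At the transition state of the substituted carbon at carbon path, O7-C2 and C9-C3 are about equally far along.

The rival saddle point gets the same two questions, now put to C9-C2 and O7-C3. Its optimised structure has lengths of 2.19 Å for C9-C2 and 2.14 Å for O7-C3 at the transition state of the substituted carbon at oxygen path. In bond order, C9-C2 has made 35% of its change in bond order, and O7-C3 has made 27% of its change in bond order.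

Where do these saddle points lie along their paths? The transition state is early in both paths.

How high are the two barriers above their common zero? Energies are given in electronic energy at ωB97M-V/def2-TZVP//B3LYP-D3(BJ)/def2-SVP in the gas phase, unless something else is named, and a barrier is counted from the separated molecules. In the calculation, from the substituted carbon at carbon path to the substituted carbon at oxygen path the barrier in electronic energy above the separated molecules at ωB97M-V/def2-TZVP//B3LYP-D3(BJ)/def2-SVP in the gas phase goes down by 1.1 kcal/mol, from 21.3 kcal/mol to 20.2 kcal/mol. The substituted carbon at oxygen path is favoured over the substituted carbon at carbon path, of the paths computed.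

Do the two products differ in energy as well? The reaction energy in electronic energy between the separate, relaxed molecules of the two sides at ωB97M-V/def2-TZVP//B3LYP-D3(BJ)/def2-SVP in the gas phase on the substituted carbon at carbon path, -57.0 kcal/mol, and that on the substituted carbon at oxygen path, -56.2 kcal/mol, are about the same.

How firm is the verdict? Only part of the levels tried name the same path, and a second level belongs beside the one above. The barrier in electronic energy above the separated molecules at B3LYP-D3(BJ)/def2-SVP in the gas phase on the substituted carbon at carbon path, 9.6 kcal/mol, and that on the substituted carbon at oxygen path, 10.0 kcal/mol, are about the same.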